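Notes to self on this azide plus alkyne pair. Start with the drawing. In `Clc1cccc([N:1]=[N+:3]=[N-:4])c1` the azide chain runs N1, N3, N4: N1 carries the aryl ring, with its chlorine meta to the azide, N3 sits in the middle, and N4 is the bare terminal nitrogen. In `c1coc([C:8]#[CH:7])c1` the triple bond joins C7 and C8: C8 carries the furan ring and C7 carries only a hydrogen. So each partner has one end with a ring on it and one end without.

Two orientations are open. One is `Clc1cccc([N:1]=[N+:3]=[N-:4])c1.c1coc([C:8]#[CH:7])c1>>Clc1cccc(-[n:1]2[n:3][n:4][c:8](-c3ccco3)[cH:7]2)c1`, the substituted carbon at terminal nitrogen path: N1-C7 and N4-C8 form, and the furan ring ends up on C8 next to N4. The other is `Clc1cccc([N:1]=[N+:3]=[N-:4])c1.c1coc([C:8]#[CH:7])c1>>Clc1cccc(-[n:1]2[n:3][n:4][cH:7][c:8]2-c2ccco2)c1`, the substituted carbon at substituted nitrogen path: N1-C8 and N4-C7 form, and the furan ring and the aryl ring end up on neighbouring ring atoms. No bond breaks as drawn in either path. The new five-membered ring holds N1, N3, N4, C7 and C8 on either path, and the fork is one of orientation.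

The forecaster reasoned that the furan ring would polarise the triple bond, with C7 as the nucleophilic end and C8 as the partially positive end. It reasoned that N4 would be the electrophilic terminus of the azide and that N1 would carry the nucleophilic character. The forecaster expected that pairing C7 with N4 and C8 with N1 would lower the barrier of the substituted carbon at substituted nitrogen path. It judged that the furan ring and the aryl ring could twist away from each other, so the penalty of having them side by side would be small. The forecaster expected that this path would have the lower barrier of the two.

Energies are given in electronic energy at ωB97M-V/def2-TZVP//B3LYP-D3(BJ)/def2-SVP in the gas phase and a barrier is counted from the separated molecules, unless something else is named. The blind forecast that the substituted carbon at substituted nitrogen path would have the lower barrier does not hold: the barrier in electronic energy above the separated molecules at ωB97M-V/def2-TZVP//B3LYP-D3(BJ)/def2-SVP in the gas phase on the substituted carbon at substituted nitrogen path, 18.4 kcal/mol, and that on the substituted carbon at terminal nitrogen path, 18.8 kcal/mol, are about the same.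

Now the saddle points themselves, one path at a time. Bond orders are Wiberg bond orders in the IAO basis, at B3LYP-D3(BJ)/def2-SVP. The substituted carbon at terminal nitrogen path reaches its ring of five reacting atoms with N1-C7 at 2.18 Å and N4-C8 at 2.21 Å at the transition state of the substituted carbon at terminal nitrogen path. As for how the two bonds share the work, at the transition state of the substituted carbon at terminal nitrogen path, N1-C7 and N4-C8 are about equally far along. Turning to the substituted carbon at substituted nitrogen path, N1-C8 at the transition state of the substituted carbon at substituted nitrogen path, 2.33 Å, is longer than N4-C7, 2.05 Å.

Setting the two barriers side by side, the barrier in electronic energy above the separated molecules at ωB97M-V/def2-TZVP//B3LYP-D3(BJ)/def2-SVP in the gas phase of the substituted carbon at terminal nitrogen path and that of the substituted carbon at substituted nitrogen path lie 0.4 kcal/mol apart, which counts as about the same. The substituted carbon at substituted nitrogen path and the substituted carbon at terminal nitrogen path lie too close to name a winner.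

What separates the two transition states, then? Start with how much bond has been made. The mean share of their change in bond order that the two forming bonds have made at the transition state of the substituted carbon at substituted nitrogen path, 22%, and that at the transition state of the substituted carbon at terminal nitrogen path, 22%, are about the same. On position along the path, the transition state is early in both paths. Next, the balance between the two forming bonds: the synchronicity at the transition state of the substituted carbon at substituted nitrogen path, 0.77, is smaller than that at the transition state of the substituted carbon at terminal nitrogen path, 0.99.

Then the products: the reaction energy in electronic energy between the separate, relaxed molecules of the two sides at ωB97M-V/def2-TZVP//B3LYP-D3(BJ)/def2-SVP in the gas phase on the substituted carbon at terminal nitrogen path, -73.3 kcal/mol, is lower than that on the substituted carbon at substituted nitrogen path, -71.0 kcal/mol. One last pair of barriers for these notes: the barrier in electronic energy above the separated molecules at B3LYP-D3(BJ)/def2-SVP in the gas phase on the substituted carbon at substituted nitrogen path, 11.7 kcal/mol, is lower than that on the substituted carbon at terminal nitrogen path, 13.3 kcal/mol.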